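I look at the drawing: `C/[CH:9]=[CH:1]/[CH:2]=[CH:3]/C.CC[C:6](C)=[S:4]>>CC[C@:6]1(C)[C@H:9](C)[CH:1]=[CH:2][C@H:3](C)[S:4]1`. I read the groups. C9 and C3, the two ends of the chain, each carry a methyl group. C1 and C2, the inner carbons, carry hydrogen alone. C6 carries a methyl group and an ethyl group. S4 carries nothing but its double bond to C6. As drawn, from left to right, this step is a hetero-Diels-Alder reaction of a diene with a thiocarbonyl compound.

I commit to the bonds. C9-C6 forms. C3-S4 forms. C6-S4 drops to a single bond. C9-C1 and C2-C3 drop to single bonds. C1-C2 rises to a double bond. The product ring holds six atoms: C6, C9, C1, C2, C3 and S4. The reacting atoms form a ring of six atoms at the transition state, and its shape is endo, with the ethyl group as the reference group.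

Now I have one saddle point and several questions. How high is it? Which number do I call the barrier? Where does each kind of energy place it?

I fix my terms: the level is ωB97M-V/def2-TZVP//B3LYP-D3(BJ)/def2-SVP in the gas phase, the energies are given in electronic energy and a barrier is counted from the separated molecules, unless something else is named. The calculation gives a 13.9 kcal/mol barrier at ωB97M-V/def2-TZVP//B3LYP-D3(BJ)/def2-SVP in the gas phase, in electronic energy, above the separated molecules. That is my starting number.

I take the kinds of energy one at a time. With zero-point energy I get a 15.6 kcal/mol barrier at ωB97M-V/def2-TZVP//B3LYP-D3(BJ)/def2-SVP in the gas phase, in electronic energy with zero-point energy, above the separated molecules.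

Enthalpy is my next stop. The enthalpy of activation is the heat content of the saddle point minus that of the separated molecules, with vibrational and thermal terms included. For this step I write down a 14.8 kcal/mol barrier at ωB97M-V/def2-TZVP//B3LYP-D3(BJ)/def2-SVP in the gas phase, in enthalpy, above the separated molecules. I also check the geometry level: at B3LYP-D3(BJ)/def2-SVP in the gas phase, enthalpy in place of electronic energy moves the barrier, counted from the separated molecules, by 0.9 kcal/mol: the two values count as about the same.

I move on to free energy. Here I note a 29.3 kcal/mol barrier at ωB97M-V/def2-TZVP//B3LYP-D3(BJ)/def2-SVP in the gas phase, in free energy (harmonic, 1 atm), above the separated molecules. I switch the treatment of the low modes. That step brings a 29.4 kcal/mol barrier at ωB97M-V/def2-TZVP//B3LYP-D3(BJ)/def2-SVP in the gas phase, in free energy (low modes after Grimme, 1 atm), above the separated molecules.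

One setting remains, the standard state. I switch it and go back to the harmonic treatment. This gives a 27.4 kcal/mol barrier at ωB97M-V/def2-TZVP//B3LYP-D3(BJ)/def2-SVP in the gas phase, in free energy (harmonic, 1 M), above the separated molecules. With the treatment of the low modes switched again, I write a 27.5 kcal/mol barrier at ωB97M-V/def2-TZVP//B3LYP-D3(BJ)/def2-SVP in the gas phase, in free energy (low modes after Grimme, 1 M), above the separated molecules.

That covers the barrier. Where does the step lead? The path ends with a -26.3 kcal/mol reaction energy at B3LYP-D3(BJ)/def2-SVP in the gas phase, in electronic energy, between the minima at the two ends of the path. The same path shows a -31.8 kcal/mol reaction energy at ωB97M-V/def2-TZVP//B3LYP-D3(BJ)/def2-SVP in the gas phase, in electronic energy, between the minima at the two ends of the path.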